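`[H]/N=[CH:2]\[CH:7]=O.C[CH:8](C)O`

Which ring do you watch in this step? At the saddle point the reacting atoms C2, C7, C8 and H8 form a ring of four atoms, and you can pick each of them out in the reaction as drawn: `[H]/N=[CH:2]\[CH:7]=O.C[CH:8](C)O>>C[C:8](C)(O)[CH:7]=O.N=[CH2:2]`. A carbon-carbon bond forms, a carbon-hydrogen bond forms, a carbon-carbon bond breaks and a carbon-hydrogen bond breaks: this step and the other members of its class, steps that start from two molecules, taken from a public data set and computed anew, share this pattern of bonds. For the class it counts which bonds change and which of them share an atom, nothing else in the molecules; no member has more than 10 non-hydrogen atoms. What are the two molecules? One of them, `[H]/N=[CH:2]\[CH:7]=O`, is a chain of two carbons: C2 carries a hydrogen and a double bond to an imine nitrogen, which bears a hydrogen of its own, and C7 carries a hydrogen and a double bond to oxygen. The other, `C[CH:8](C)O`, is a secondary alcohol, and its C8 bears two methyl groups, a hydroxyl group and H8. Which bonds change? C8-H8 breaks, and C7-C2 breaks, which cuts the chain between its two carbons. H8-C2 forms, and C8-C7 forms. What do the products carry? They are `C[C:8](C)(O)[CH:7]=O`, whose C8 now bears the aldehyde carbon C7, and `[CH2:2]=N`, whose C2 now bears the former H8 beside its imine nitrogen. The two barriers told here count from the separated molecules; in this class two molecules meet at the saddle point; all at B3LYP-D3(BJ)/def2-SVP in the gas phase, the geometries and harmonic frequencies too. To the electronic barrier is added the change in zero-point energy, the energy that a molecule's vibrations keep even at absolute zero. In electronic energy the barrier is 69.1 kcal/mol, with zero-point energy 67.1 kcal/mol: this step's correction comes to -2.0 kcal/mol. 85 steps of the class are counted: their median correction is -1.5 kcal/mol, and four of five run from -2.5 kcal/mol to -0.6 kcal/mol; this step's correction lies inside that range. With 1.5 kcal/mol taken off, the electronic barrier met the barrier with zero-point energy within 1.0 kcal/mol in at least four of five counted steps; the same serves for a further step of the class. Checked on this step itself: 67.6 kcal/mol from the rule, 67.1 kcal/mol from the calculation, a distance of 0.5 kcal/mol, inside the margin.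

How often such an estimate holds was counted on some computed cases of the class; for further cases it may hold less often.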